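The step is drawn as `C1C[N+:8]([O-:5])=[CH:7]C1.c1cc(C[C:9]#[CH:4])co1>>c1cc(C[C:9]2=[CH:4][O:5][N:8]3CCC[C@@H:7]32)co1`. On the nitrone side, `C1C[N+:8]([O-:5])=[CH:7]C1`, N8 sits in a ring of five atoms and carries the formal positive charge. O5, bonded to N8, carries the formal negative charge, and C7, doubly bonded to N8, bears one hydrogen and a ring methylene group. In the alkyne, `c1cc(C[C:9]#[CH:4])co1`, the triple bond C9-C4 stands at the end of the chain: C4 bears one hydrogen, and C9 bears a methylene group that links it to a furan ring. As drawn, from left to right, this step is a 1,3-dipolar cycloaddition of a nitrone to an alkyne.

Two bonds form, C7-C9 and O5-C4. C7-N8 drops to a single bond, and C9-C4 is drawn double in the product, `c1cc(C[C:9]2=[CH:4][O:5][N:8]3CCC[C@@H:7]32)co1`. There C9, C4, O5, N8 and C7 make up a new ring of five atoms, which shares N8 and C7 with the original ring.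

The structures leave the height of the climb to the saddle point open. From which starting point is it counted? How far does its value depend on that choice, and how far on the level of theory, with the geometries held fixed?

What follows is electronic energy at ωB97M-V/def2-TZVP on geometries from B3LYP-D3(BJ)/def2-SVP in the gas phase, with each barrier counted from the separated molecules, wherever nothing else is named. The climb to the saddle point comes out as a 12.7 kcal/mol barrier at ωB97M-V/def2-TZVP//B3LYP-D3(BJ)/def2-SVP in the gas phase, in electronic energy, above the separated molecules. The two partners also form a complex, a minimum of its own at the reactant end of the path. The same saddle point then carries a 19.9 kcal/mol barrier at ωB97M-V/def2-TZVP//B3LYP-D3(BJ)/def2-SVP in the gas phase, in electronic energy, above the complex of the two partners. Both numbers belong to one saddle point, and they differ in the zero alone. The distance between the two zeros can also be stated at the level of the geometries. Counted from the complex of the two partners the barrier in electronic energy at B3LYP-D3(BJ)/def2-SVP in the gas phase is 9.3 kcal/mol higher than counted from the separated molecules. Keep basis-set superposition in mind: with a double-zeta basis, partners that sit close use each other's basis functions, so the complex and the saddle point both come out a few kcal/mol too low relative to the separated molecules.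

Now the level of theory. The structures stay fixed, and the method for the energy changes. Level after level on the same structures (the saddle point and the minima on both sides, from B3LYP-D3(BJ)/def2-SVP), the barrier in electronic energy above the separated molecules in the gas phase reads 7.6 kcal/mol at B3LYP-D3(BJ)/def2-SVP, 7.0 kcal/mol at B3LYP-D3(BJ)/6-31G(d), 11.0 kcal/mol at PBE0-D3(BJ)/def2-TZVP, 14.7 kcal/mol at ωB97X-D/def2-TZVP and 12.7 kcal/mol at ωB97M-V/def2-TZVP. Three comparisons come next. In the first comparison, from B3LYP-D3(BJ)/def2-SVP to B3LYP-D3(BJ)/6-31G(d)//B3LYP-D3(BJ)/def2-SVP the barrier, counted from the separated molecules, moves by 0.6 kcal/mol: the two values count as about the same; both barriers are in electronic energy in the gas phase. In the second, from B3LYP-D3(BJ)/def2-SVP to PBE0-D3(BJ)/def2-TZVP//B3LYP-D3(BJ)/def2-SVP the barrier, counted from the separated molecules, rises by 3.4 kcal/mol; both barriers are in electronic energy in the gas phase. In the third, from B3LYP-D3(BJ)/def2-SVP to ωB97X-D/def2-TZVP//B3LYP-D3(BJ)/def2-SVP the barrier, counted from the separated molecules, rises by 7.1 kcal/mol; both barriers are in electronic energy in the gas phase.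

Where does the step lead? At the end of the path stands the product, with its new ring in place. The step has a reaction energy of -38.7 kcal/mol at B3LYP-D3(BJ)/def2-SVP in the gas phase, in electronic energy, between the minima at the two ends of the path. The step also has a reaction energy of -41.0 kcal/mol at ωB97M-V/def2-TZVP//B3LYP-D3(BJ)/def2-SVP in the gas phase, in electronic energy, between the minima at the two ends of the path.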